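`C[C@@:6](C(=O)C(F)(F)F)([CH2:5][CH:2]=[CH2:4])[CH:1]=[CH2:8]`

The ring of atoms in which the bonds change holds six carbons, C8, C1, C6, C5, C2 and C4, and has a chair shape at the transition state. In the reactant, `C[C@@:6](C(=O)C(F)(F)F)([CH2:5][CH:2]=[CH2:4])[CH:1]=[CH2:8]`, these six atoms form an open chain with a double bond at each end. C8 is the methylene end of a vinyl group whose other carbon, C1, is attached to C6. C6 also carries C5, a saturated methylene carbon, which leads to C2 and on to C4, the methylene end of the second double bond. C6 is a quaternary stereogenic carbon. Besides C1 and C5, it bears a methyl group and a trifluoroacetyl group, a ketone carbonyl with a trifluoromethyl group on its far side. These two groups stand outside the ring, and the other five ring carbons carry hydrogen atoms and no further substituent.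

The step joins the two methylene ends: the C4-C8 bond forms and the C5-C6 bond breaks. In the same step, C2-C5 rises to a double bond and C6-C1 rises to a double bond, while C4-C2 drops to a single bond and C1-C8 drops to a single bond.

The product is `C/[C:6](C(=O)C(F)(F)F)=[CH:1]\[CH2:8][CH2:4][CH:2]=[CH2:5]`, again an open chain. C8 and C4 are now neighbouring saturated methylene carbons in its middle. C5, the saturated carbon of the reactant, is now the methylene end of a terminal vinyl group, with C2 as its other carbon. C6 is now trigonal and keeps both the methyl group and the trifluoroacetyl group, so the ketone carbonyl stands directly on the new double bond to C1. C1 bears one hydrogen and is bonded to C8. The stereogenic centre at C6 is gone, and the new double bond is stereogenic.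

A card of this reaction's class is counted over 32 reactions that we have computed ourselves, each with a path that joins its two ends; each is, as drawn, a Cope rearrangement; all of them are computed here along the path that passes through a chair-shaped saddle point and forms the new stereogenic double bond in the (E) form, start from a 3,3-disubstituted 1,5-diene, and vary in the second group on the saturated carbon that bears a methyl group. A barrier counts from the minimum at the reactant end of the path; all energies are electronic, at ωB97M-V/def2-TZVP//B3LYP-D3(BJ)/def2-SVP in the gas phase. The card's median barrier is 35.0 kcal/mol, and eight of ten of its barriers lie between 33.5 kcal/mol and 37.9 kcal/mol. Tried on its own members, each left out in turn, the median of the others misses the calculated barrier by 1.7 kcal/mol on the mean; 59% of these estimates lie within two kcal/mol. The card's estimate for this reaction, made without it, comes to 35.2 kcal/mol. Computed for this reaction itself, the barrier is 32.0 kcal/mol. Among the card's barriers this one lies under the lower end of the span that holds eight of ten. The estimate came out 3.2 kcal/mol too high, a miss larger than the card's mean error of 1.7 kcal/mol. At the saddle point, for C4-C8 the card's middle eight tenths run from 2.13 Å to 2.23 Å, the card's estimate is 2.19 Å, the calculated length 2.27 Å; for C5-C6 the card's middle eight tenths run from 2.11 Å to 2.17 Å, the card's estimate is 2.13 Å, the calculated length 2.21 Å. Judged by how far the bond changes have come, the transition state is central.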